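What exactly is the barrier of this step, `c1ccc(-[c:9]2[cH:2][cH:5]o[cH:6]2)cc1.FC(F)C[CH:1]=[O:8]>>FC(F)C[C@@H:1]1[C@H:6]2O[C@H:5]([CH:2]=[C:9]2c2ccccc2)[O:8]1`, when people quote several numbers for one saddle point?

Start with the bonds. Two bonds form, C6-C1 and C5-O8. C1-O8 drops to a single bond. C9-C2 rises to a double bond. C6-C9 drops to a single bond, and C2-C5 drops to a single bond. In the drawing, C6 and C5 are the two ring carbons joined to the ring oxygen, and C9 carries the phenyl group. The aldehyde carbon C1 and its oxygen O8 bridge across C6 and C5, so a ring of five atoms closes through C1, C6, the ring oxygen, C5 and O8. The step drawn here, read from left to right, is a hetero-Diels-Alder reaction of a diene with a heterodienophile. At the transition state the reacting atoms form a ring of six atoms, and its shape is endo.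

Three questions are open. How high does that saddle point stand? How does the figure move as the kind of energy changes? And where does the step end?

One convention comes in here. The setting, unless another is named: electronic energy, ωB97M-V/def2-TZVP//B3LYP-D3(BJ)/def2-SVP, the gas phase, with a barrier measured from the separated molecules. The calculation finds a 20.5 kcal/mol barrier at ωB97M-V/def2-TZVP//B3LYP-D3(BJ)/def2-SVP in the gas phase, in electronic energy, above the separated molecules.

Now walk through the kinds of energy, one at a time, for the same saddle point. With the zero-point term included, the step shows a 22.5 kcal/mol barrier at ωB97M-V/def2-TZVP//B3LYP-D3(BJ)/def2-SVP in the gas phase, in electronic energy with zero-point energy, above the separated molecules. Enthalpy comes next, with a 21.7 kcal/mol barrier at ωB97M-V/def2-TZVP//B3LYP-D3(BJ)/def2-SVP in the gas phase, in enthalpy, above the separated molecules.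

The free energy of activation is the free energy of the saddle point minus that of the separated molecules, at a stated temperature and standard state. The harmonic treatment yields a 35.6 kcal/mol barrier at ωB97M-V/def2-TZVP//B3LYP-D3(BJ)/def2-SVP in the gas phase, in free energy (harmonic, 1 atm), above the separated molecules. At B3LYP-D3(BJ)/def2-SVP in the gas phase, free energy (harmonic, 1 atm) in place of electronic energy raises the barrier, counted from the separated molecules, by 15.1 kcal/mol. The low modes are a further choice, and the treatment after Grimme yields a 36.8 kcal/mol barrier at ωB97M-V/def2-TZVP//B3LYP-D3(BJ)/def2-SVP in the gas phase, in free energy (low modes after Grimme, 1 atm), above the separated molecules.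

The standard state is the last choice on our way. A molar standard state in the harmonic treatment brings a 33.7 kcal/mol barrier at ωB97M-V/def2-TZVP//B3LYP-D3(BJ)/def2-SVP in the gas phase, in free energy (harmonic, 1 M), above the separated molecules. With the low modes after Grimme, the same standard state brings a 34.9 kcal/mol barrier at ωB97M-V/def2-TZVP//B3LYP-D3(BJ)/def2-SVP in the gas phase, in free energy (low modes after Grimme, 1 M), above the separated molecules.

Now the other end of the path, the product with its new ring. The step has a 6.8 kcal/mol reaction energy at B3LYP-D3(BJ)/def2-SVP in the gas phase, in electronic energy, between the minima at the two ends of the path. The step also has a 1.9 kcal/mol reaction energy at ωB97M-V/def2-TZVP//B3LYP-D3(BJ)/def2-SVP in the gas phase, in electronic energy, between the minima at the two ends of the path.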